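Notes on this step, structures first: `COC(=O)[C@H]1[C@H](C(F)(F)F)[C@@:8]2(C)[N:7]=[N:2][C@@H:9]1[N:6]=[N:5]2>>COC(=O)[C@H]1[C@H](C(F)(F)F)[C:8](C)=[N:7][N:2]=[CH:9]1.[N:6]#[N:5]`.

The forecaster reasoned at first sight that dinitrogen should leave this adduct readily. The step drawn here, read from left to right, is a retro-Diels-Alder loss of dinitrogen from the bicyclic adduct of an azine and an alkene.

Reading the drawing: C8 and C9 are the bridgehead carbons, and three bridges run between them, namely N5 and N6, N7 and N2, and a pair of carbons. C8 carries a methyl group and is bonded to the carbon with the trifluoromethyl group. C9 carries a hydrogen and is bonded to the carbon with the ester group. Bonds C8-N5 and N6-C9 break, and N5 and N6 leave as dinitrogen. In the ring that stays, C8-N7 and C9-N2 rise to double bonds and N2-N7 drops to a single bond. The product ring is six-membered.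

The forecaster argued that the step should release a great deal of energy, because an inert triple-bonded molecule would leave and the product ring should gain conjugation. The forecaster concluded that the transition state should sit early on the path. The forecaster expected the barrier to reflect that ready loss of dinitrogen. The forecaster thought that the fully substituted C8 would tolerate developing radical or cationic character better than C9. The ester group was thought to give C9 no help. It expected both breaking bonds to be stretched at the transition state, with C8-N5 a little longer than N6-C9.

Now the calculation, beginning with the saddle point itself, which has a single imaginary frequency of 526i cm-1.

How far has the bond at the methyl-bearing carbon stretched? The calculation has C8-N5 measuring 1.49 Å at the reactant end of the path and C8-N5 measuring 1.84 Å at the transition state. The forecast of 2.12 Å for C8-N5 was 0.28 Å too long.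

Same question for the bond at the other bridgehead. The computed path has N6-C9 measuring 1.47 Å at the reactant end of the path and N6-C9 measuring 1.79 Å at the transition state. The forecast of 2.04 Å for N6-C9 was 0.25 Å too long.

Lengths are one measure, so on to the electrons. Bond orders are Wiberg bond orders in the IAO basis and charges are IAO charges, at B3LYP-D3(BJ)/def2-SVP. The two breaking bonds stand at a C8-N5 bond order of 0.55 at the transition state and an N6-C9 bond order of 0.59. Around the ring that stays, the same point has a C8-N7 bond order of 1.25 and a C9-N2 bond order of 1.26, with an N2-N7 bond order of 1.56 between them. The departing pair has an N5-N6 bond order of 2.34.

Charges next, each beside its partner at the start of the path. The departing nitrogens show N5 with a charge of -0.11 e at the reactant end of the path and N5 with a charge of -0.05 e at the transition state. For the other one, the values are N6 with a charge of -0.11 e at the reactant end of the path and N6 with a charge of -0.04 e at the transition state.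

How far along is the step at its saddle point? C8-N5 has made 43% of its change in bond order, and N6-C9 has made 40% of its change in bond order. The two breaking bonds have made 42% of their change in bond order on average. The blind forecast that the transition state would be early does not hold: the transition state is central.

Then the shape of the path. Along the path the bonds change in one stage. Along the path C8-N5 and N6-C9 change together. C8-N5 and N6-C9 are about equally far along at the transition state. In the motion across the saddle point, C8-N5 makes up 50% of the stretching of the two breaking bonds in the imaginary mode, and N6-C9 makes up 50% of the stretching of the two breaking bonds in the imaginary mode.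

Last come the energies. Unless something else is named, an energy here is an electronic energy at B3LYP-D3(BJ)/def2-TZVP on geometries from B3LYP-D3(BJ)/def2-SVP in the gas phase, and a barrier is counted from the reactant at its lowest located minimum. Between the two sides the step carries a reaction energy in electronic energy between the separate, relaxed molecules of the two sides at B3LYP-D3(BJ)/def2-TZVP//B3LYP-D3(BJ)/def2-SVP in the gas phase that comes to -39.6 kcal/mol. The climb to the saddle point comes out as an 8.1 kcal/mol barrier in electronic energy above the reactant at its lowest located minimum at B3LYP-D3(BJ)/def2-TZVP//B3LYP-D3(BJ)/def2-SVP in the gas phase. The blind forecast of 17.0 kcal/mol for the barrier in electronic energy above the reactant at its lowest located minimum at B3LYP-D3(BJ)/def2-TZVP//B3LYP-D3(BJ)/def2-SVP in the gas phase was 8.9 kcal/mol too high.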